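Take this step with me: `CC(C)[C@@H:4](C)[CH2:8][O:7][CH:6]=[O:5]>>CC(C)[C:4](C)=[CH2:8].[O:7]=[CH:6][OH:5]`.

Which bonds have to be made and broken? One bond has to be made, H4-O5, and two have to be broken, H4-C4 and C8-O7. As drawn, from left to right, this step is an ester pyrolysis (syn elimination of an acid from a carboxylic or carbonic ester).

What are you looking at on the left? The reactant `CC(C)[C@@H:4](C)[CH2:8][O:7][CH:6]=[O:5]` is a formate ester. Its ester group has the carbon C6, which bears a hydrogen of its own, the doubly bonded oxygen O5 and the singly bonded oxygen O7. O7 carries the alkyl chain through the methylene carbon C8. Next to C8 stands C4, and C4 bears H4, the hydrogen that moves. What else sits on C4? You find a methyl group and an isopropyl group there. With H4 and C8 that makes four different groups on C4, so it is a stereocentre as drawn. C8 bears two hydrogens beside its bonds to C4 and O7.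

Now walk through the changes, atom by atom. Where does H4 go? It leaves C4 and ends on O5, so H4-C4 breaks and H4-O5 forms. C8-O7 breaks, and this parts the alkyl chain from the ester group. C4-C8 rises to a double bond. O7-C6 rises to a double bond, and C6-O5 drops to a single bond. Notice what that does to the two oxygens: O5 starts as the doubly bonded oxygen and ends as the one bearing the former H4, while O7 starts as the singly bonded oxygen and ends doubly bonded to C6. C6 keeps its own hydrogen throughout.

What do you have on the right? One product is the alkene `[CH2:8]=[C:4](C)C(C)C`, with the methyl and isopropyl groups on C4 and C8 as its methylene end. C4 is a stereocentre no longer. The other product is `[O:7]=[CH:6][OH:5]`, formic acid. At the saddle point the reacting atoms H4, O5, C6, O7, C8 and C4 form a ring of six atoms.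

How far a bond has come means the share that it has made of its change in Wiberg bond order between the path's two ends; energies are electronic, at B3LYP-D3(BJ)/def2-SVP, in the gas phase, counted from the minimum at the reactant end of the path. This step's barrier is 48.9 kcal/mol and its reaction energy +8.2 kcal/mol. The saddle point in numbers: H4-O5 1.36 Å (bond order 0.32), H4-C4 1.28 Å (bond order 0.48) and C8-O7 2.04 Å (bond order 0.35). On the mean the three forming and breaking bonds have come 51% of their way at the saddle point; the 208 steps of its class computed alike show a median of 53%, eight of ten between 50% and 55%: this step lies at the lower edge of that span, within a point of its end. These steps split at their median reaction energy, +8.8 kcal/mol: the less uphill half has its saddle points at a median of 52%, the other half at 53%: within a point of each other: in this class the two halves do not part; this step is of the less uphill half. Its class beside two others computed alike, in the order of their median reaction energies; each gives that median and the median of how far the bonds have come at the saddle points: 58 steps of the kind a 1,3-dipolar cycloaddition of an azomethine imine to an alkyne: -58.4 kcal/mol, 24%; 190 steps of the kind a propargyl Claisen-type [3,3]-sigmatropic rearrangement to an allene: -24.2 kcal/mol, 38%; this step's own class, 208 steps: +8.8 kcal/mol, 53%. Within 3 points of the median of this step's class: there lie eight of ten or more of its steps, and so much a next step of the class has to allow for.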